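What can be taken from the drawings alone, and where do they stop? Take one member as drawn: `COC(=O)[N-:2][N+:1](C)=[CH2:4].c1cncc([C:6]#[CH:7])c1>>COC(=O)[N:2]1[N:1](C)[CH2:4][CH:7]=[C:6]1c1cccnc1`. One partner is the same in every member, `COC(=O)[N-:2][N+:1](C)=[CH2:4]`. Read along its three reacting atoms. C4 is a methylene end, double-bonded to N1. N1 carries a positive charge and a methyl group. N2 carries a negative charge and the ester group. The other partner, here `c1cncc([C:6]#[CH:7])c1`, is a terminal alkyne. C7 bears a hydrogen, and C6 bears the group that varies from member to member.

What must change? Two bonds form, C4-C7 and N2-C6. C4-N1 drops to a single bond. C7-C6 is drawn triple in the alkyne and double in the product. The product as drawn holds a five-membered ring. Its atoms, in turn, are N2, N1, C4, C7 and C6. In the product, N2 with its ester group is bonded to C6 with its varied group, and C4 is bonded to C7, which keeps its hydrogen. All six members make these same changes, and their atoms carry the same labels.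

What differs, then? The group on C6 and nothing else. That group stands directly on a reacting atom, next door to the nitrogen that carries the ester group in the product. Three of the varied groups hold a six-membered ring: `[CH:7]#[C:6]c1ccccn1` is the 2-pyridyl member, `[CH:7]#[C:6]c1cccnc1` the 3-pyridyl member and `[CH:7]#[C:6]c1ccc(F)cc1` the 4-fluorophenyl member. In the 2-pyridyl member the ring nitrogen is bonded directly to the ring carbon that holds C6. In the 3-pyridyl member one ring carbon stands between those two atoms. The 4-fluorophenyl member has an all-carbon ring, with fluorine on the carbon opposite. Two further members put a saturated carbon on C6. In `[CH:7]#[C:6]COC`, the methoxymethyl member, a methylene group joins C6 to an oxygen. The other is `[CH:7]#[C:6]C1CC1`, the cyclopropyl member. The remaining member, `[CH:7]#[C:6]B(OC)OC`, the dimethoxyboryl member, puts boron on C6, and two methoxy groups stand on that boron.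

Does the atom bound to C6 make a difference to the climb? Does the place of the ring nitrogen? A drawing holds no heights, and both questions stay open until energies are on the table. The ground rules come ahead of them: here the level is ωB97M-V/def2-TZVP//B3LYP-D3(BJ)/def2-SVP in the gas phase, energies are told in electronic energy and a barrier is measured from the separated molecules, save where something else is named. Set side by side, the six barriers stand in rising order of the barrier in electronic energy above the separated molecules at ωB97M-V/def2-TZVP//B3LYP-D3(BJ)/def2-SVP in the gas phase: the dimethoxyboryl member, 2.4 kcal/mol; the 2-pyridyl member, 4.3 kcal/mol, and the methoxymethyl member, 4.7 kcal/mol, about the same; the 3-pyridyl member, 6.1 kcal/mol, and the cyclopropyl member, 6.3 kcal/mol, and the 4-fluorophenyl member, 6.6 kcal/mol, about the same.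

How wide is the spread, in plain terms? The series spans a range of 4.2 kcal/mol between the lowest and the highest value of the barrier in electronic energy above the separated molecules at ωB97M-V/def2-TZVP//B3LYP-D3(BJ)/def2-SVP in the gas phase in the series. And how wide is it when the energy comes from the method that made the geometries? The calculation has a range of 5.6 kcal/mol between the lowest and the highest value of the barrier in electronic energy above the separated molecules at B3LYP-D3(BJ)/def2-SVP in the gas phase in the series.

Which other quantity changes along with the barrier? One candidate at a time, and the reaction energy comes up for testing here. Every member closes the same ring, and the question is what each closure releases. Ranked, the members stand in rising order of the reaction energy in electronic energy between the separate, relaxed molecules of the two sides at ωB97M-V/def2-TZVP//B3LYP-D3(BJ)/def2-SVP in the gas phase: the methoxymethyl member, -68.4 kcal/mol, and the 2-pyridyl member, -68.0 kcal/mol, about the same; the cyclopropyl member, -66.4 kcal/mol, and the 3-pyridyl member, -65.8 kcal/mol, and the 4-fluorophenyl member, -65.4 kcal/mol, about the same; the dimethoxyboryl member, -63.5 kcal/mol. Does the reaction energy go along with the barrier here?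

Among the six members, in six of the eleven pairs that differ in both, the lower barrier in electronic energy above the separated molecules at ωB97M-V/def2-TZVP//B3LYP-D3(BJ)/def2-SVP in the gas phase goes with the lower reaction energy between the separate, relaxed molecules of the two sides, in the other five with the higher: the two do not go one way together.

Next comes the transition state itself. What has to be known there is how far each new bond has come, and that calls for a measure: the bond orders are of Wiberg's kind, in the IAO basis, at B3LYP-D3(BJ)/def2-SVP. Where on the path does the transition state stand? The transition state is early in all six members. How evenly do the two new bonds change from member to member? In rising order of the synchronicity at the transition state: the dimethoxyboryl member, 0.61, and the 4-fluorophenyl member, 0.62, and the 3-pyridyl member, 0.63, and the 2-pyridyl member, 0.64, about the same; the cyclopropyl member, 0.74, and the methoxymethyl member, 0.78, about the same.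

A single figure per member can hide what each bond is doing, and the two bonds need to be looked at apart. Begin with the group that has boron on C6. For the dimethoxyboryl member, C4-C7 has made 37% of its change in bond order at the transition state of the dimethoxyboryl member, and N2-C6 has made 16% of its change in bond order. What about the two members with a pyridyl group? At the transition state of the 2-pyridyl member, C4-C7 is further along than N2-C6, and at the transition state of the 3-pyridyl member, C4-C7 is further along than N2-C6. The all-carbon ring is the next case to check. For the 4-fluorophenyl member, C4-C7 has made 34% of its change in bond order at the transition state of the 4-fluorophenyl member, and N2-C6 has made 15% of its change in bond order. That leaves the two members with a saturated carbon on C6. For the cyclopropyl member, C4-C7 has made 32% of its change in bond order at the transition state of the cyclopropyl member, and N2-C6 has made 18% of its change in bond order. For the methoxymethyl member, C4-C7 has made 31% of its change in bond order at the transition state of the methoxymethyl member, and N2-C6 has made 20% of its change in bond order.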